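Which groups sit at the reacting atoms of `N#CC[CH2:1][N+:9]#[C-:3]>>N#CC[CH2:1][C:3]#[N:9]`? As drawn, from left to right, this step is a rearrangement of an isocyanide to a nitrile.

On the reactant side, C1 is a methylene carbon with two hydrogens. One neighbour is a second methylene carbon, which bears the cyano group; the other is N9, the nitrogen of the isocyano group. N9 carries a formal positive charge. C3, the end atom of that group, carries a formal negative charge and is triply bonded to N9.

What is each molecule? The reactant is a chain of two methylene groups with a cyano group at one end and an isocyano group at the other. The product is a dinitrile, the same chain with a cyano group at each end, and it has no formal charges.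

Which bonds change? C1-C3 forms and C1-N9 breaks. C1 passes from N9 to C3. In the product, N9 is the end atom.

Only the level of the energy changes: the geometries are those of B3LYP-D3(BJ)/def2-SVP; the energies are electronic, in the gas phase; reaction energies are differences between the reactant and the product, each at its lowest located minimum.

The reaction energy of this step is -20.1 kcal/mol at B3LYP-D3(BJ)/def2-SVP, -21.3 kcal/mol at B3LYP-D3(BJ)/def2-TZVP, a shift of -1.2 kcal/mol.

For this class (192 counted steps), shifts run from -1.7 kcal/mol to -1.3 kcal/mol in eight cases of ten, with a median of -1.6 kcal/mol; this step is among those counted and lies over that span.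

On a further step of the class, the reaction energy at B3LYP-D3(BJ)/def2-TZVP is estimated as the one at B3LYP-D3(BJ)/def2-SVP less 1.6 kcal/mol, give or take 0.3 kcal/mol (how far the span above reaches from its median); that margin is on the change of level alone.

Worked on this step, -20.1 kcal/mol less 1.6 kcal/mol makes -21.7 kcal/mol; at B3LYP-D3(BJ)/def2-TZVP the calculation gives -21.3 kcal/mol, 0.4 kcal/mol away, outside the margin.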